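`CC(=O)[CH:9]=[N+:7]=[N-:6].CCO[C:4]#[CH:3]`

Start with five atoms: C9, N7, N6, C3 and C4. They make up the ring in which the bonds change, and you will find each of them labelled in the reaction as drawn: `CC(=O)[CH:9]=[N+:7]=[N-:6].CCO[C:4]#[CH:3]>>CCO[C:4]1=[CH:3][N:6]=[N:7][C@H:9]1C(C)=O`. As drawn, from left to right, this step is a 1,3-dipolar cycloaddition of a diazo compound to an alkyne.

Take the two molecules in turn. The one on the left is `CC(=O)[CH:9]=[N+:7]=[N-:6]`. You see that C9 carries one hydrogen and a carbonyl group, and that C9 is doubly bonded to N7. N7 bears a formal plus charge, and the terminal atom N6 bears a formal minus charge. The second molecule is `[CH:3]#[C:4]OCC`. Here C4 carries the ethoxy group through its oxygen, C3 carries one hydrogen, and a triple bond joins the two. So three atoms of the ring come from the first molecule and two from the second.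

Now read the right-hand side of the drawing. Two bonds form: C9-C4 and N6-C3. C9-N7 drops to a single bond. C4-C3 is drawn triple on the left and double on the right. The ethoxy group stays on C4 and the carbonyl group stays on C9. On the right, C9 has four neighbours: N7, C4, the carbonyl carbon and its hydrogen. In the calculation the transition state is s-cis: the non-reacting carbonyl group on C9 has its oxygen on the same side of its bond to C9 as the double bond C9-N7.

You need two conventions for the path. What follows is electronic energy at B3LYP-D3(BJ)/def2-SVP in the gas phase wherever nothing else is named, with each barrier counted from the complex of the two partners. Also, charges are IAO charges and bond orders are Wiberg bond orders in the IAO basis.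

Where does the transition state lie? The transition state lies at 32% of the stretch of the path in which the bonds change. Look at C9 and C4, and at N6 and C3: at 32% of the stretch of the path in which the bonds change the electronic energy at B3LYP-D3(BJ)/def2-SVP in the gas phase is 23.8 kcal/mol above the complex of the two partners, with C9-C4 at 2.21 Å (bond order 0.30), N6-C3 at 2.28 Å (0.28).

How high is the barrier? In the calculation the climb comes out as a barrier of 23.8 kcal/mol at B3LYP-D3(BJ)/def2-SVP in the gas phase, in electronic energy, above the complex of the two partners. Beside it stands a barrier of 25.4 kcal/mol at ωB97M-V/def2-TZVP//B3LYP-D3(BJ)/def2-SVP in the gas phase, in electronic energy, above the complex of the two partners.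

How far have the bond changes come at the transition state? Judged by how far the bond changes have come at the transition state, 28% on average (under 40% early, over 60% late), the transition state is early; the per cent of the stretch says where it lies on the way, which is another measure.

The path has a single stage.

What do C9-C4 and N6-C3 look like further along the stretch? At 98% of the stretch of the path in which the bonds change the electronic energy at B3LYP-D3(BJ)/def2-SVP in the gas phase is 32.7 kcal/mol below the complex of the two partners, with C9-C4 at 1.54 Å (bond order 0.96), N6-C3 at 1.55 Å (1.03).

The path goes on beyond the point at 98% of that stretch: the energy there is still 9.5 kcal/mol above the minimum at the product end of the path. For the whole step the calculation gives a -42.2 kcal/mol reaction energy at B3LYP-D3(BJ)/def2-SVP in the gas phase, in electronic energy, between the minima at the two ends of the path.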